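Question: for the degenerate rearrangement `[CH2:4]=[CH:1][CH2:2][CH2:7][CH:5]=[CH2:9]>>[CH2:4]([CH:1]=[CH2:2])[CH2:9][CH:5]=[CH2:7]`, state which bonds change and how high the barrier stands at each level of theory applied to it.

Answer. One new bond is made, C4-C9 forms, and one bond is given up, C2-C7 breaks. In the reactant `[CH2:4]=[CH:1][CH2:2][CH2:7][CH:5]=[CH2:9]` C4 and C9 are the two terminal methylene carbons, and C2 and C7 are the two saturated carbons in the middle of the chain. As drawn, C1-C2 rises to a double bond and C7-C5 rises to a double bond, while C4-C1 drops to a single bond and C5-C9 drops to a single bond. The product `[CH2:4]([CH:1]=[CH2:2])[CH2:9][CH:5]=[CH2:7]` is again a chain of six carbons with a double bond at either end. At the saddle point the reacting atoms C1, C2, C7, C5, C9 and C4 form a ring of six atoms, and its shape is a boat.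

Two things are open. How high is the climb to this boat saddle point? By how much does the answer move when the level changes while the structures stay the same?

A convention is needed for the energies: what follows is electronic energy at B3LYP-D3(BJ)/def2-SVP in the gas phase wherever nothing else is named, with each barrier counted from the reactant at its lowest located minimum. The calculation gives a 40.2 kcal/mol barrier in electronic energy above the reactant at its lowest located minimum at B3LYP-D3(BJ)/def2-SVP in the gas phase. For the step as a whole it gives a reaction energy in electronic energy between the separate, relaxed molecules of the two sides at B3LYP-D3(BJ)/def2-SVP in the gas phase that comes to 0.0 kcal/mol.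

Now the remaining levels, each as a single point on the structures already found. Taking the levels built on the same functional as a start, the calculation gives a 42.8 kcal/mol barrier in electronic energy above the reactant at its lowest located minimum at B3LYP/6-31G(d)//B3LYP-D3(BJ)/def2-SVP in the gas phase. Against the starting value, going from B3LYP-D3(BJ)/def2-SVP to B3LYP/6-31G(d)//B3LYP-D3(BJ)/def2-SVP, in electronic energy in the gas phase, raises the barrier, counted from the reactant at its lowest located minimum, by 2.6 kcal/mol. With the triple-zeta basis set the calculation gives a 39.5 kcal/mol barrier in electronic energy above the reactant at its lowest located minimum at B3LYP-D3(BJ)/def2-TZVP//B3LYP-D3(BJ)/def2-SVP in the gas phase. Here going from B3LYP-D3(BJ)/def2-SVP to B3LYP-D3(BJ)/def2-TZVP//B3LYP-D3(BJ)/def2-SVP, in electronic energy in the gas phase, moves the barrier, counted from the reactant at its lowest located minimum, by 0.7 kcal/mol, which counts as about the same.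

Next in line the calculation gives a 44.6 kcal/mol barrier in electronic energy above the reactant at its lowest located minimum at M06-2X/6-311+G(d,p)//B3LYP-D3(BJ)/def2-SVP in the gas phase. For this level, going from B3LYP-D3(BJ)/def2-SVP to M06-2X/6-311+G(d,p)//B3LYP-D3(BJ)/def2-SVP, in electronic energy in the gas phase, raises the barrier, counted from the reactant at its lowest located minimum, by 4.3 kcal/mol.

Two levels remain, which share a functional and differ in basis set. For one of them the calculation gives a 47.2 kcal/mol barrier in electronic energy above the reactant at its lowest located minimum at ωB97X-D/6-311+G(d,p)//B3LYP-D3(BJ)/def2-SVP in the gas phase, and going from B3LYP-D3(BJ)/def2-SVP to ωB97X-D/6-311+G(d,p)//B3LYP-D3(BJ)/def2-SVP, in electronic energy in the gas phase, raises the barrier, counted from the reactant at its lowest located minimum, by 7.0 kcal/mol. For the other it gives a 47.2 kcal/mol barrier in electronic energy above the reactant at its lowest located minimum at ωB97X-D/def2-TZVP//B3LYP-D3(BJ)/def2-SVP in the gas phase, and going from B3LYP-D3(BJ)/def2-SVP to ωB97X-D/def2-TZVP//B3LYP-D3(BJ)/def2-SVP, in electronic energy in the gas phase, raises the barrier, counted from the reactant at its lowest located minimum, by 7.0 kcal/mol.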